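`COC(=O)O[C:10]1=[C:1](Cl)[C:6](=[O:8])[C:3](=[O:5])[O:2]1`

Read as drawn, the ring of the reactant carries a chlorine atom on C1 and, through an oxygen atom, a methoxycarbonyl group on C10, while C6 and C3 are neighbouring carbonyl carbons bearing O8 and O5: `COC(=O)O[C:10]1=[C:1](Cl)[C:6](=[O:8])[C:3](=[O:5])[O:2]1>>COC(=O)O[C:10]([C:1](Cl)=[C:6]=[O:8])=[O:2].[C-:3]#[O+:5]`. As drawn, from left to right, this step is a loss of carbon monoxide from a furan-2,3-dione to an alpha-oxoketene. The reactant `COC(=O)O[C:10]1=[C:1](Cl)[C:6](=[O:8])[C:3](=[O:5])[O:2]1` is a five-membered ring made up of C10, C1, C6, C3 and O2, and its one carbon-carbon double bond joins C1 to C10. The ring oxygen O2 links C10, the carbon with the carbonate chain, to C3, the carbon of the O5 carbonyl. C3 has just three neighbours, O2, O5 and C6, and it bears no substituent. No ring atom carries a hydrogen. Two bonds break in this step: O2-C3 and C3-C6. Both of them belong to C3, so this carbon leaves the ring bound to O5 alone, and C3-O5 rises to the triple bond of carbon monoxide, `[C-]#[O+]`. The other four ring atoms stay joined as an open chain in `COC(=O)O[C:10](=[O:2])[C:1](Cl)=[C:6]=[O:8]`. New in it, at one end, is a carbonyl group at C10, where O2-C10 rises to a double bond and C1-C10 drops to a single bond. New at the other end is the ketene unit: C6-C1 rises to a double bond, and C6 now bears C1 and O8 as its two neighbours. C1 still carries its chlorine, and C10 still carries the carbonate chain, whose bonds stay as drawn from the methyl group onward. Both barriers are electronic energies in the gas phase, counted from the reactant at its lowest located minimum, on geometries from B3LYP-D3(BJ)/def2-SVP. Between M06-2X/def2-TZVP and ωB97M-V/def2-TZVP this step's barrier moves by -0.9 kcal/mol: from 22.0 kcal/mol to 21.1 kcal/mol. Of its class 219 steps are computed alike: for them that move has a median of -1.0 kcal/mol, and eight of ten lie between -1.5 kcal/mol and -0.4 kcal/mol: this step lies inside that span. The barrier at M06-2X/def2-TZVP with the class's median added came within 0.6 kcal/mol of the barrier at ωB97M-V/def2-TZVP in eight of ten or more of these steps: allow for as much on a next step of the class. Tried on this step: 21.0 kcal/mol expected, 21.1 kcal/mol found at ωB97M-V/def2-TZVP: off by 0.1 kcal/mol, inside the allowance.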